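`O=C(c1cccc([C:4]#[N+:5][S-:6])c1)C(F)(F)F.[CH:7]#[CH:9]`

Two bonds have to be made, C4-C7 and S6-C9, and the drawing shows none that has to be broken outright. The reaction as drawn is `O=C(c1cccc([C:4]#[N+:5][S-:6])c1)C(F)(F)F.[CH:7]#[CH:9]>>O=C(c1cccc(-[c:4]2[n:5][s:6][cH:9][cH:7]2)c1)C(F)(F)F`.

On the left, C4 is triply bonded to N5, N5 carries a formal positive charge, and S6, bonded to N5, carries a formal negative charge. C4 is attached to a benzene ring, and the same ring bears a trifluoromethyl ketone group in the meta position to it. C7 and C9 are the two carbons of the second reactant, joined by a triple bond and each bearing one hydrogen. On the right, C4 is bonded to N5 and C7, N5 to S6, S6 to C9, and C9 to C7. The product holds a five-membered ring with one nitrogen and one sulfur in it, attached to the benzene ring.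

C4 and S6 are the two ends of the chain C4, N5, S6, and C7 and C9 are the two ends of the alkyne, so each new bond joins an end to an end. N5 takes on no new partner: its neighbours are C4 and S6 on both sides. C4-N5 and C7-C9 are drawn as triple bonds on the left and as ring bonds on the right. The ketone group stands unchanged on both sides.

The step drawn here, read from left to right, is a 1,3-dipolar cycloaddition of a nitrile sulfide to an alkyne.

Throughout, the level is B3LYP-D3(BJ)/def2-SVP in the gas phase and the energies are given in electronic energy, unless something else is named; a barrier is counted from the complex of the two partners. Bond orders are Wiberg bond orders in the IAO basis and charges are IAO charges.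

Where on the path does the transition state lie? The transition state lies at 22% of the stretch of the path in which the bonds change. Judged by how far the bond changes have come, the transition state is early. The path runs in one stage.

How far apart do C4 and C7, and S6 and C9, stand at the transition state? At 22% of the stretch of the path in which the bonds change the electronic energy at B3LYP-D3(BJ)/def2-SVP in the gas phase is 13.1 kcal/mol above the complex of the two partners, with C4-C7 at 2.29 Å (bond order 0.24), S6-C9 at 2.78 Å (0.22). At the transition state, C4-C7 and S6-C9 are about equally far along.

How high is the barrier that the two partners have to cross from their complex? The calculation gives a 13.1 kcal/mol barrier in electronic energy above the complex of the two partners at B3LYP-D3(BJ)/def2-SVP in the gas phase. Beside it stands a 15.2 kcal/mol barrier in electronic energy above the complex of the two partners at ωB97M-V/def2-TZVP//B3LYP-D3(BJ)/def2-SVP in the gas phase.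

What lengths and bond orders do C4-C7 and S6-C9 reach on the stretch beyond the saddle point? At 74% of the stretch of the path in which the bonds change the electronic energy at B3LYP-D3(BJ)/def2-SVP in the gas phase is 39.5 kcal/mol below the complex of the two partners, with C4-C7 at 1.54 Å (bond order 1.06), S6-C9 at 2.25 Å (0.91). At 74% of that stretch the path is not yet at its end: the energy there lies 37.7 kcal/mol above the minimum at the product end of the path. In the calculation, the step has a reaction energy of -77.2 kcal/mol in electronic energy between the minima at the two ends of the path at B3LYP-D3(BJ)/def2-SVP in the gas phase. This step's reaction energy is better taken from ωB97M-V/def2-TZVP, which on the same geometries gives -85.4 kcal/mol.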